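Notes to self on the fragmentation of `[H]/N=[C:7](/[N:2]=[CH:4]\[CH3:8])[C:1](N)=O`. Bonds to make and break: C1-H8 forms, C8-H8 breaks, and C1-C7 breaks. With the labels in place the reactant is `[H]/N=[C:7](/[N:2]=[CH:4]\[CH3:8])[C:1](N)=O`, and the whole step is `[H]/N=[C:7](/[N:2]=[CH:4]\[CH3:8])[C:1](N)=O>>N=[C:7]=[N:2][CH:4]=[CH2:8].N[CH:1]=O`.

Reading the drawing: C1 is the carbonyl carbon of the amide group and is attached to C7. C7 carries the imine nitrogen and is bonded to N2. N2 is doubly bonded to C4, and C4 carries the methyl carbon C8, one of whose hydrogens is H8. The hydrogen goes from C8 to C1, and C1 leaves C7, taking the amide group with it as `N[CH:1]=O`. What remains is `[CH2:8]=[CH:4][N:2]=[C:7]=N`. In that fragment C8-C4 rises to a double bond, C4-N2 drops to a single bond, and C7-N2 rises to a double bond. The reacting atoms C1, C7, N2, C4, C8 and H8 form a ring of six atoms at the transition state.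

Questions to carry along the path. Where in the stretch of bond changes does the transition state lie? Do the bonds change in one go or in separate stages? Which of the breaking and forming bonds has come further at the top? How high is the top?

Conventions, so I do not mix things up later: the bond orders are of Wiberg's kind, in the IAO basis. Also, barriers are counted from the minimum at the reactant end of the path; unless something else is named they are given in electronic energy, in the gas phase, at B3LYP-D3(BJ)/def2-SVP.

Start at the reactant end and look at where H8 stands relative to C1 and C8, and at the length of the carbon-carbon bond that has to go: at 3% of the stretch of the path in which the bonds change the electronic energy at B3LYP-D3(BJ)/def2-SVP in the gas phase is 19.6 kcal/mol above the minimum at the reactant end of the path, with C1-H8 at 2.15 Å (bond order 0.02), C8-H8 at 1.10 Å (0.92), C1-C7 at 1.73 Å (0.80).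

Next thing to check is the middle of the stretch, same three bonds, same three bond orders. There, at 50% of that stretch the energy is 57.6 kcal/mol, with C1-H8 at 1.70 Å (bond order 0.16), C8-H8 at 1.16 Å (0.75), C1-C7 at 2.13 Å (0.44).

For the carbon-carbon bond on its own, C1-C7 reaches half of its change at 48% of the stretch of the path in which the bonds change. For the two bonds to H8, C8-H8 reaches half of its change at 61% of that stretch, and C1-H8 reaches half of its change at 62% of that stretch.

Now the location of the top: the transition state comes at 61% of that stretch. Its character is settled too: judged by how far the bond changes have come, the transition state is central.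

What do the three bonds look like at that spot? In the optimised saddle point geometry, at 61% of the stretch of the path in which the bonds change the electronic energy at B3LYP-D3(BJ)/def2-SVP in the gas phase is 63.5 kcal/mol above the minimum at the reactant end of the path, with C1-H8 at 1.44 Å (bond order 0.40), C8-H8 at 1.37 Å (0.48), C1-C7 at 2.19 Å (0.28).

How do the bonds compare there? C1-C7 is further along than C1-H8 at the transition state, and at the transition state, C8-H8 is less advanced than C1-C7.

On the question of stages, along the path the bonds change in one stage.

Last, the height. The path's own top corresponds to a barrier of 63.5 kcal/mol in electronic energy above the minimum at the reactant end of the path at B3LYP-D3(BJ)/def2-SVP in the gas phase. A single-point energy on the same geometries yields a barrier of 70.4 kcal/mol in electronic energy above the minimum at the reactant end of the path at ωB97M-V/def2-TZVP//B3LYP-D3(BJ)/def2-SVP in the gas phase.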